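`CC(C)/[CH:1]=[S+:3]/[O-:4].C[C:5]#[CH:6]`

Start with the drawing. The sulfine `CC(C)/[CH:1]=[S+:3]/[O-:4]` carries an isopropyl group on C1, and C1 is joined to S3, which bears O4. Its partner is a terminal alkyne with a hydrogen on C6 and one group on C5: a methyl group in `C#CC`, a 3-furyl ring in `C#Cc1ccoc1`. The methyl member runs as `CC(C)/[CH:1]=[S+:3]/[O-:4].C[C:5]#[CH:6]>>CC(C)[C@@H:1]1[S:3][O:4][CH:6]=[C:5]1C`. C1-C5 and O4-C6 are the two new bonds. C1-S3 drops to a single bond, and the triple bond C5-C6 ends up as the double bond of a five-membered ring made of C1, S3, O4, C6 and C5. The group that varies sits on C5, an atom that gains a bond. The isopropyl group on C1 is common to both members.

The forecaster reasoned that a furyl ring on C5 would conjugate with the alkyne and would help the forming C1-C5 bond. A methyl group should offer only weak donation and no conjugation. The forecaster expected the 3-furyl alkyne to react through the lower barrier. The forecaster judged that one ring should activate the alkyne only mildly, and it reasoned that this should limit the gap between the two.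

Barriers are counted from the separated molecules; unless something else is named they are given in electronic energy, in the gas phase, at ωB97M-V/def2-TZVP//B3LYP-D3(BJ)/def2-SVP. The blind forecast that the 3-furyl member would have the lower barrier holds: the barrier in electronic energy above the separated molecules at ωB97M-V/def2-TZVP//B3LYP-D3(BJ)/def2-SVP in the gas phase for the methyl member, 24.5 kcal/mol, is higher than that for the 3-furyl member, 22.5 kcal/mol. As for the size of the difference, the blind forecast of 3.0 kcal/mol for the gap by which the 3-furyl member would lie below the other, both barriers taken in electronic energy above the separated molecules at ωB97M-V/def2-TZVP//B3LYP-D3(BJ)/def2-SVP in the gas phase, came out 1.0 kcal/mol too large, which counts as a hit. In the calculation, the barrier in electronic energy above the separated molecules at ωB97M-V/def2-TZVP//B3LYP-D3(BJ)/def2-SVP in the gas phase of the 3-furyl member lies 2.0 kcal/mol below that of the methyl member.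

Now to the transition states, and first to the terms: bond orders are Wiberg bond orders in the IAO basis and charges are IAO charges, at B3LYP-D3(BJ)/def2-SVP. The transition state is early in both members. The changed group stands on C5, and the bond to ask about is C1-C5, along with O4-C6 at the other alkyne carbon. At the transition state of the methyl member, C1-C5 and O4-C6 are about equally far along. Across the pair, the two members are about the same in the mean share of their change in bond order that the two forming bonds have made, the charge on C1 and the synchronicity, all at the transition state.

The alkyne carbons come next. C5 carries the group that was changed, and there the charge on C5 at the transition state of the 3-furyl member, -0.10 e, is more negative than that at the transition state of the methyl member, -0.07 e. Its neighbour C6 is the atom that takes on O4, and at that carbon the charge on C6 at the transition state of the 3-furyl member, -0.10 e, is more positive than that at the transition state of the methyl member, -0.13 e. O4, the other end of that new bond, shows O4 with a charge of -0.69 e at the transition state of the methyl member, and beside it stands O4 with a charge of -0.67 e at the transition state of the 3-furyl member.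

The closed ring is where the step ends, and there the reaction energy in electronic energy between the separate, relaxed molecules of the two sides at ωB97M-V/def2-TZVP//B3LYP-D3(BJ)/def2-SVP in the gas phase for the 3-furyl member, -52.7 kcal/mol, is lower than that for the methyl member, -50.9 kcal/mol. One more look at the two barriers closes the comparison: the barrier in electronic energy above the separated molecules at B3LYP-D3(BJ)/def2-SVP in the gas phase for the 3-furyl member, 11.4 kcal/mol, is lower than that for the methyl member, 13.8 kcal/mol.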